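Look at the drawing: `COc1ccc([C@@H]2CC(c3ccc(N[c:8]4c5ccccc5oc(=O)[cH:1]4)cc3)=NN2C(C)=O)cc1OC.[CH3:4]>>COc1ccc([C@@H]2CC(c3ccc(N[C:8]4c5ccccc5OC(=O)[C@@H:1]4[CH3:4])cc3)=NN2C(C)=O)cc1OC`. What sits on the reacting atoms? C1 carries one hydrogen and is bonded to the carbonyl carbon of the lactone. C8, its ring neighbour, carries the amino nitrogen and is bonded to the fused benzene ring. C4 is the carbon of the methyl radical. In kind, the step is an attack of a small carbon radical on a ring carbon of a six-membered aromatic ring. Which bonds change? One bond forms, C1-C4, and C8-C1 drops to a single bond.

What would you expect from these structures? The forecaster reasoned that a radical on C8 would draw on the nitrogen lone pair and the fused benzene ring. It thought the methyl radical nearly neutral in polarity, so that the groups pushing and pulling on the ring should hardly change the barrier. The forecaster argued that disrupting the conjugated ring should offset part of the gain. The forecaster reasoned that joining two species into one should cost much translational and rotational entropy, and that this cost should supply nearly all of the free energy barrier.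

How far apart are C1 and C4 in the transition structure? The forecaster expected a clearly exothermic step and so an early transition state, with C1-C4 remaining long.

The optimised saddle point has a C1-C4 length of 2.32 Å at the saddle point. The forecast of 2.30 Å for C1-C4 came out 0.02 Å too short. The finished bond comes to a C1-C4 distance of 1.54 Å at the product end. And the ring bond? Three pictures of it show C8-C1 of length 1.35 Å at the start of the path, a C8-C1 distance of 1.37 Å at the saddle point and a C8-C1 distance of 1.49 Å at the path's end.

How high does the barrier lie? Gas-phase free energy (1 atm, 298 K, low modes treated after Grimme) is meant, counted from the separate molecules. Behind geometries and energies stands the neural network potential OrbMol v2. The climb comes out as a 14.2 kcal/mol barrier. The blind forecast of 15.0 kcal/mol for the barrier ended up 0.8 kcal/mol too high. And where does the step finish? The calculation closes with a reaction energy that comes to -17.8 kcal/mol between the isolated, relaxed molecules of the two sides. The path started from a single starting conformer. The potential was built to copy ωB97M-V in def2-TZVPD. To agree with DFT on like steps, the energy of the separated reactants was raised by four tenths of a kcal/mol.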